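I start with what the forecaster could see. It had the reactant `[CH2:1]=[C:7](COC)[CH2:9][N+:4](C)(C)[O-:8]` and the product `C=C(COC)CON(C)C`. It had the bonds that change, the level and the medium. It had no number from the calculation: no energy, no length, no bond order. I read the drawing the same way, one atom at a time.

N4 carries a formal plus charge and O8 a formal minus charge. N4 also holds two methyl groups and C9. C9 is joined to C7. C7 bears the methoxymethyl arm and a double bond to C1. C1 is a bare methylene end. In the product, O8 is bonded to C1 and still to N4. So C1-O8 forms and C9-N4 breaks. C7-C9 rises to a double bond. C1-C7 drops to a single bond. The product as drawn has no formal charges. That much is certain from the structures, and I commit to it.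

Now the forecaster's reasoning. The forecaster reasoned that this would be one cyclic shift through O8, N4, C9, C7 and C1. It judged the two methyl groups on N4 to be spectators. It expected the methoxymethyl arm on C7 to change the barrier only slightly. The forecaster reasoned that the step would release a lot of energy. It argued that charge separation would be erased and, mistakenly, that a weak nitrogen-oxygen bond would be exchanged for a normal carbon-oxygen single bond, when in fact N4-O8 is kept and the bond given up is C9-N4. It assumed that O8 would already carry substantial negative charge. It concluded that the transition state should come early. The breaking C9-N4 bond should be stretched only modestly. The forming C1-O8 contact should still be long. The double bond should lie largely between C7 and C1. It then guessed a length for each of the two bonds and a height for the barrier.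

I turn to the calculation and look for the saddle point. The optimised structure has a single imaginary frequency of 207i cm-1. Of the stretching of the two forming and breaking bonds in the imaginary mode, C1-O8 makes up 64%.

How long is the breaking bond at the top? The path opens with C9-N4 at 1.53 Å at the reactant end of the path. Next comes C9-N4 at 2.18 Å at the transition state. The forecast of 2.10 Å for C9-N4 came out 0.08 Å too short, which counts as a hit.

Now the forming bond. Its end point is C1-O8 at 1.42 Å at the product end of the path. The calculation then places C1-O8 at 2.17 Å at the transition state. The forecast of 2.05 Å for C1-O8 came out 0.12 Å too short, which counts as a hit.

I have the geometry, so I move on to the energies. What follows is electronic energy at ωB97X-D/def2-TZVP on geometries from B3LYP-D3(BJ)/def2-SVP in the gas phase wherever nothing else is named, with each barrier counted from the reactant at its lowest located minimum. The step as a whole comes with a -11.0 kcal/mol reaction energy in electronic energy between the separate, relaxed molecules of the two sides at ωB97X-D/def2-TZVP//B3LYP-D3(BJ)/def2-SVP in the gas phase. How high is the climb on the way? The calculation arrives at a barrier of 23.6 kcal/mol in electronic energy above the reactant at its lowest located minimum at ωB97X-D/def2-TZVP//B3LYP-D3(BJ)/def2-SVP in the gas phase. The blind forecast of 18.0 kcal/mol for the barrier in electronic energy above the reactant at its lowest located minimum at ωB97X-D/def2-TZVP//B3LYP-D3(BJ)/def2-SVP in the gas phase came out 5.6 kcal/mol too low.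

That leaves the electrons. Bond orders are Wiberg bond orders in the IAO basis and charges are IAO charges, at B3LYP-D3(BJ)/def2-SVP. What do the reacting atoms carry? On O8 I find -0.71 e on O8 at the reactant end of the path, then -0.46 e on O8 at the transition state. N4 has 0.29 e on N4 at the reactant end of the path, then 0.16 e on N4 at the transition state. C1 has -0.27 e on C1 at the reactant end of the path, then -0.20 e on C1 at the transition state. C9 has -0.16 e on C9 at the reactant end of the path, then -0.26 e on C9 at the transition state.

How far has each bond come? The forming bond stands at a C1-O8 bond order of 0.32, the breaking bond at a C9-N4 bond order of 0.33. The carbon framework has a C7-C9 bond order of 1.41 and a C1-C7 bond order of 1.51. C9-N4 has made 62% of its change in bond order. C1-O8 has made 32% of its change in bond order. Along the path C9-N4 changes before C1-O8. The two forming and breaking bonds have made 47% of their change in bond order on average at the transition state, with a synchronicity of 0.68 at the transition state. The path has a single stage. The blind forecast that the transition state would be early does not hold: the saddle point is central.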